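`CC(=O)Oc1c[c:4]([O:5][CH2:10][CH:2]=[CH2:7])[cH:3][cH:6][cH:13]1`

What has to happen when the allyl group of these four ethers moves onto the ring, and how much does the group on the ring matter for the climb?

Look at the bonds that have to be made and broken. C3-C7 forms and O5-C10 breaks, so the allyl chain leaves oxygen by its C10 end and arrives at the ring carbon C3 by its C7 end. Around those two, C4-O5 rises to a double bond, C10-C2 rises to a double bond, C2-C7 drops to a single bond and C3-C4 drops to a single bond. With the acetoxy member as the example, the whole step is `CC(=O)Oc1c[c:4]([O:5][CH2:10][CH:2]=[CH2:7])[cH:3][cH:6][cH:13]1>>CC(=O)OC1=C[C:4](=[O:5])[C@H:3]([CH2:7][CH:2]=[CH2:10])[CH:6]=[CH:13]1`. At the transition state of every member, C3, C4, O5, C10, C2 and C7 make up a ring of six atoms. Outside that ring, C3-C6 drops to a single bond and C6-C13 rises to a double bond.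

Now for what differs. Besides the acetoxy ether `[CH2:7]=[CH:2][CH2:10][O:5][c:4]1[cH:3][cH:6][cH:13]c(OC(C)=O)c1`, there are the bromo member `[CH2:7]=[CH:2][CH2:10][O:5][c:4]1[cH:3][cH:6][cH:13][c:11](Br)c1`, the methylthio member `[CH2:7]=[CH:2][CH2:10][O:5][c:4]1[cH:3][cH:6][cH:13]c(SC)c1` and the ethyl member `[CH2:7]=[CH:2][CH2:10][O:5][c:4]1[cH:3][cH:6][cH:13][c:11](CC)[cH:12]1`. In each, the group sits on the ring carbon bonded to C13, one ring carbon away from C4 and three ring bonds from C3. The bromo and ethyl members label that carbon C11. Neither that carbon nor its group belongs to the ring of six reacting atoms. Three of the groups join the ring through an atom other than carbon: oxygen in the acetoxy member, sulfur in the methylthio member, bromine in the bromo member. The ethyl group joins through carbon.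

That leaves three questions open. How high is the barrier for each member? Does another quantity change along with it? How far has each of the two bonds come at the transition state?

Before any number, a word on the convention: barriers are counted from the reactant at its lowest located minimum; unless something else is named they are given in electronic energy, in the gas phase, at ωB97M-V/def2-TZVP//B3LYP-D3(BJ)/def2-SVP. Take the acetoxy and bromo members side by side: the barrier in electronic energy above the reactant at its lowest located minimum at ωB97M-V/def2-TZVP//B3LYP-D3(BJ)/def2-SVP in the gas phase for the acetoxy member, 38.4 kcal/mol, is lower than that for the bromo member, 40.0 kcal/mol. Next come the methylthio and ethyl members: the barrier in electronic energy above the reactant at its lowest located minimum at ωB97M-V/def2-TZVP//B3LYP-D3(BJ)/def2-SVP in the gas phase for the methylthio member, 39.0 kcal/mol, and that for the ethyl member, 39.4 kcal/mol, are about the same. Across all four, the calculation finds a range of 1.6 kcal/mol between the lowest and the highest value of the barrier in electronic energy above the reactant at its lowest located minimum at ωB97M-V/def2-TZVP//B3LYP-D3(BJ)/def2-SVP in the gas phase in the series.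

Take the reaction energy next. In rising order of the reaction energy in electronic energy between the separate, relaxed molecules of the two sides at ωB97M-V/def2-TZVP//B3LYP-D3(BJ)/def2-SVP in the gas phase: the methylthio member, 5.4 kcal/mol; the ethyl member, 6.9 kcal/mol, and the acetoxy member, 7.6 kcal/mol, about the same; the bromo member, 8.8 kcal/mol.

For the third question, a word on terms: the charges are IAO charges and the bond orders are of Wiberg's kind, in the IAO basis, at B3LYP-D3(BJ)/def2-SVP. Placed on the path, the transition state is central in all four members. Which of C3-C7 and O5-C10 has come further? C3-C7 has covered 38% of the way to its product bond order at the transition state of the acetoxy member, while O5-C10 has covered 70% of the way to its product bond order. Turning to the methylthio member, C3-C7 has covered 38% of the way to its product bond order at the transition state of the methylthio member, while O5-C10 has covered 67% of the way to its product bond order. For the remaining two members, at the transition state of the bromo member, O5-C10 is further along than C3-C7, and O5-C10 is further along than C3-C7 at the transition state of the ethyl member.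

One more quantity can be read from the breaking bond, its length at the saddle point. The optimised structures have O5-C10 measuring 2.15 Å at the transition state of the acetoxy member and O5-C10 measuring 2.13 Å at the transition state of the bromo member. The remaining two have O5-C10 measuring 2.09 Å at the transition state of the methylthio member and O5-C10 measuring 2.11 Å at the transition state of the ethyl member.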